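Take nothing on trust, and start at the reactant end of the path, where no bond of the step has changed yet: `Fc1ccccc1[C:2]#[N+:9][O-:6].CO[C:7]#[CH:1]>>CO[c:7]1[o:6][n:9][c:2](-c2ccccc2F)[cH:1]1`.

As drawn, from left to right, this step is a 1,3-dipolar cycloaddition of a nitrile oxide to an alkyne.

Look hard at the left side of the arrow. In the nitrile oxide, C2 carries the fluorinated benzene ring and is joined by a triple bond to N9, which bears the positive charge; N9 in turn holds O6, which bears the negative charge. In the alkyne, C7 carries the methoxy group and is joined by a triple bond to C1, the terminal carbon with its one hydrogen. The right side of the arrow says what must happen. Two bonds must form: C2-C1 and O6-C7. The drawn product then holds a ring of five atoms, C7, O6, N9, C2 and C1, with the fluorinated benzene ring on C2 and the methoxy group on C7. That ring also takes in C2-N9, N9-O6 and C1-C7, drawn at the reactant end as triple, single and triple. The fluorine and the methyl carbon keep their bonds as drawn.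

The drawings leave two things open: the place of the transition state and the order of the two new bonds. Their terms come now.

The setting, unless another is named: electronic energy, B3LYP-D3(BJ)/def2-SVP, the gas phase, with a barrier measured from the complex of the two partners. Bond orders are Wiberg bond orders in the IAO basis.

Where does the transition state lie? The transition state is reached at 18% of the stretch of the path in which the bonds change. How wide are the gaps at C2-C1 and O6-C7 at that point? At 18% of the stretch of the path in which the bonds change, the electronic energy at B3LYP-D3(BJ)/def2-SVP in the gas phase is 15.4 kcal/mol above the complex of the two partners, with C2-C1 at 2.17 Å (bond order 0.28), O6-C7 at 2.63 Å (0.13). How far have the forming bonds come at this saddle point? The two forming bonds have made 17% of their change in bond order at the transition state, on average: by that measure (under 40% early, over 60% late) it is early; where it lies on the way, in per cent of the stretch, is another measure. How high is the climb to it? The calculation gives a 15.4 kcal/mol barrier in electronic energy above the complex of the two partners at B3LYP-D3(BJ)/def2-SVP in the gas phase, and beside it stands an 18.6 kcal/mol barrier in electronic energy above the complex of the two partners at ωB97M-V/def2-TZVP//B3LYP-D3(BJ)/def2-SVP in the gas phase.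

Turn back to the two new bonds, C2-C1 on the terminal carbon and O6-C7 on the carbon with the methoxy group. Do they change at once, or one after the other? Along the path O6-C7 lags behind C2-C1. Where along the stretch is each of them half changed? C2-C1 is half changed at 34% of the stretch of the path in which the bonds change, and O6-C7 is half changed at 63% of that stretch. Along the path the bonds change in one stage.

What do C2-C1 and O6-C7 show late in the stretch? At 97% of the stretch of the path in which the bonds change, the electronic energy at B3LYP-D3(BJ)/def2-SVP in the gas phase is 70.9 kcal/mol below the complex of the two partners, with C2-C1 at 1.46 Å (bond order 1.18), O6-C7 at 1.48 Å (1.00). Is that all? The point at 97% of that stretch is not the path's end: its energy stands 10.0 kcal/mol above the minimum at the product end of the path. Computed for the step is a reaction energy of -80.9 kcal/mol in electronic energy between the minima at the two ends of the path at B3LYP-D3(BJ)/def2-SVP in the gas phase.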